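A methyl group and a phenoxy group sit on the ring carbons next to the two methylene carbons that hold the sulfur, in the reaction as drawn: `C[C:6]1=[C:9](Oc2ccccc2)[CH2:4][S:2](=O)(=O)[CH2:8]1>>C[C:6]([C:9](Oc1ccccc1)=[CH2:4])=[CH2:8].O=[S:2]=O`. The step drawn here, read from left to right, is a cheletropic loss of sulfur dioxide from a 3-sulfolene to a diene. The left-hand molecule is a five-membered ring of four carbons and one sulfur, with one carbon-carbon double bond, C9-C6. S2 bears two oxygens, each drawn with a double bond, and stands between the methylene carbons C4 and C8. C9 carries the phenoxy group through its oxygen and is bonded to C4. C6 carries the methyl group and is bonded to C8. Neither C6 nor C9 has a hydrogen. On the right-hand side stand two molecules: an open chain of four carbons in the order C4, C9, C6, C8, and sulfur dioxide, which is S2 with its two oxygens. Two bonds break, C4-S2 and C8-S2, each between sulfur and a methylene carbon. C4-C9 rises to a double bond. C6-C8 rises to a double bond. C9-C6 drops to a single bond. A barrier is counted from the reactant at its lowest located minimum; a solvent model enters by single points alone, on the geometries optimised in the gas phase; the level is B3LYP-D3(BJ)/def2-SVP throughout, and the kind of energy is electronic. For this step a barrier of 19.5 kcal/mol in the gas phase stands beside one of 20.1 kcal/mol in a conductor-like polarizable continuum model of toluene, a shift of +0.6 kcal/mol with the change of medium. Looking at all 494 counted steps of this class, the barrier shifts by a median of +0.7 kcal/mol, in eight of ten steps by +0.1 kcal/mol to +1.2 kcal/mol; this step, itself counted, lies within that span. If a further step of this class is in question, the estimate of the barrier in the conductor-like model of toluene is the value in the gas phase plus 0.7 kcal/mol, in most cases within 0.6 kcal/mol, the span's greatest distance from the median; the margin takes up the spread of the shift: how near a continuum model comes to a real solvent is another matter; with 0.6 kcal/mol of margin on 0.7 kcal/mol, eight cases of ten share the sign of the shift, while its size runs from +0.1 kcal/mol to +1.2 kcal/mol. Worked through for this step, 19.5 kcal/mol plus 0.7 kcal/mol equals 20.2 kcal/mol, beside 20.1 kcal/mol computed in the conductor-like model of toluene, so that 0.1 kcal/mol lies between the two, inside the margin; with nothing added the gap would be 0.6 kcal/mol.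

How often such an estimate holds was counted on some computed cases of the class; for further cases it may hold less often.

This step's gas-phase barrier is better taken from ωB97M-V/def2-TZVP, which on the same geometries gives 33.9 kcal/mol.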